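Start with what sits on the reacting atoms in `Clc1ccc([N:2]=[N+:7]=[N-:9])cc1.C[C:3]#[CH:6]>>C[c:3]1[n:2](-c2ccc(Cl)cc2)[n:7][n:9][cH:6]1`. As drawn, from left to right, this step is a 1,3-dipolar cycloaddition of an azide to an alkyne.

In the azide `Clc1ccc([N:2]=[N+:7]=[N-:9])cc1`, N2 carries a benzene ring, and the chlorine stands para to N2 on that ring. N2 is the inner end of a straight run of three nitrogens: N7 in the middle bears a formal plus charge, and N9 at the free end bears a formal minus charge. N9 has no substituent at all. In the alkyne `C[C:3]#[CH:6]`, C3 and C6 are joined by the triple bond. C3 carries the methyl group and C6 carries a hydrogen, the alkyne's terminal one.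

Two bonds form: N2-C3 and N9-C6. Each joins an end of the nitrogen run to a carbon of the alkyne. No atom leaves, and the product `C[c:3]1[n:2](-c2ccc(Cl)cc2)[n:7][n:9][cH:6]1` holds every atom of both reactants. In that product, the aryl group on N2 and the methyl group on C3 stand on neighbouring ring atoms, and the ring hydrogen sits on C6, bonded to N9.

Barriers are told in electronic energy, at B3LYP-D3(BJ)/def2-SVP; the zero of every barrier is the separated molecules; every structure stays as optimised in the gas phase; a solvent model changes the energy alone. This step has a barrier of 16.0 kcal/mol in a conductor-like polarizable continuum model of acetonitrile and one of 15.0 kcal/mol in the SMD (solvation model based on density) continuum model of acetonitrile, and the shift is -1.0 kcal/mol. Looking at all 465 counted steps of this class, the same change of model shifts the barrier by -1.1 kcal/mol in the median, and by -1.3 kcal/mol to -0.8 kcal/mol in eight of ten; this step, itself counted, lies within that span. With a further step of the class in view, its barrier in the conductor-like model of acetonitrile less 1.1 kcal/mol stands for the one in the SMD model of acetonitrile; the margin on that is 0.3 kcal/mol, the farthest that the span runs from its median; what the margin covers is the shift's spread among the counted steps, not a model's error. This step's barrier by the rule is 16.0 kcal/mol less 1.1 kcal/mol, which is 14.9 kcal/mol, beside 15.0 kcal/mol computed in the SMD model of acetonitrile, a distance of 0.1 kcal/mol, inside the margin; the barrier in the conductor-like model of acetonitrile, left as it is, lies 1.0 kcal/mol from the value computed in the SMD model of acetonitrile.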